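Start with what sits on and next to the reacting atoms in this drawing: `C[C:7](=O)[O:8]/[C:4](C)=[CH:5]\[C:3](c1ccc(F)cc1)=[O:6]>>C[C:7](=O)[O:6]/[C:3](c1ccc(F)cc1)=[CH:5]\[C:4](C)=[O:8]`. The step drawn here, read from left to right, is a 1,5-shift of an acyl group between the two oxygens of an enol ester of a 1,3-dicarbonyl compound.

What does the reactant carry? Look at C7: it is the carbonyl carbon of an acetyl group, so it bears a methyl group and its own doubly bonded oxygen, and its remaining bond runs to O8. O8 links that acetyl group to C4. C4 bears a methyl group and is doubly bonded to C5. C5 bears one hydrogen and stands between C4 and C3. And C3? It is a ketone carbon, doubly bonded to O6, and it bears a phenyl ring with a fluorine para to the point of attachment. Read along the backbone and you meet O8, C4, C5, C3 and O6, a chain of five atoms with an oxygen at each end. The acetyl group sits on O8, and O6 carries nothing beyond its double bond to C3.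

Which bonds change? Two bonds to C7 are involved: O6-C7 forms and O8-C7 breaks. C7 keeps its methyl group and its carbonyl oxygen. Four bonds along the chain change their order in the same step. C3-C5 rises to a double bond, and C4-O8 rises to a double bond. O6-C3 drops to a single bond, and C5-C4 drops to a single bond. What stays untouched? The two methyl groups, the hydrogen on C5 and the fluorinated ring all remain on the atoms that held them.

And what is new in the product? It is again an enol ester, now with the acetyl group on O6 at the carbon that bears the fluorinated ring, and C4 has become the carbonyl carbon of a methyl ketone.

Counted from the reactant at its lowest located minimum; in this class one molecule passes through the saddle point; all at B3LYP-D3(BJ)/def2-SVP, geometries and harmonic frequencies too, as an ideal gas at 298.15 K and 1 atm. The Gibbs free energy of activation is the electronic barrier plus the changes in zero-point energy and thermal enthalpy, plus the entropy term, which is minus the temperature times the change in entropy. This reaction's barrier: 12.0 kcal/mol in electronic energy, 12.7 kcal/mol in free energy; the correction is +0.7 kcal/mol. The entropy term alone comes to +1.8 kcal/mol: a single molecule keeps its translation and nearly all its rotation on the way to the saddle point. 213 reactions counted for the class: a median correction of +0.7 kcal/mol, four in five between -0.2 kcal/mol and +1.6 kcal/mol; here it lies inside that range. Adding 0.7 kcal/mol to the electronic barrier of each of these reactions gave the one in free energy to within 0.9 kcal/mol in at least four cases in five: the margin to keep. Here: 12.0 kcal/mol plus 0.7 kcal/mol makes 12.7 kcal/mol, against 12.7 kcal/mol computed: 0.0 kcal/mol apart, inside the margin.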